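`C/[CH:7]=[CH:2]\O.C/[CH:5]=[N:9]/[CH3:1]`

What happens, bond by bond, when an enol and an imine react in a single step, and how high is the barrier? In the enol, C2 carries the hydroxyl group and C7 carries a methyl group, and a double bond joins the two. In the imine, C5 carries a methyl group and is double-bonded to N9, and N9 carries C1, a methyl carbon that holds H1. The reaction as drawn is `C/[CH:7]=[CH:2]\O.C/[CH:5]=[N:9]/[CH3:1]>>C[CH2:7][CH:2](O)[CH:5](C)[N:9]=[CH2:1]`.

Two bonds form, H1-C7 and C5-C2, and C1-H1 breaks. C5-N9 drops to a single bond, C2-C7 drops to a single bond, and C1-N9 rises to a double bond. At the transition state the reacting atoms form a ring of six atoms.

The forecaster reasoned that this is an ene-type reaction in which the imine gives up H1 and the enol double bond takes it. The forecaster reasoned that the hydroxyl group would push density onto C2 (a mistake, since it makes the far carbon, C7, the enol's nucleophilic one) and that C5 would be electron-poor. On the forecaster's premise, that pairing should let C5-C2 develop ahead of the hydrogen transfer. The path should therefore show two recognizable stages passing through one transition state. Within the transfer, the breaking of C1-H1 and the making of H1-C7 should run together because the cyclic array couples them. The forecaster argued that a methyl hydrogen of little acidity should push the barrier up and that the polar partners should pull it down somewhat. The transition state should sit midway along the path.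

Energies are given in electronic energy at B3LYP-D3(BJ)/def2-SVP in the gas phase, unless something else is named, and a barrier is counted from the complex of the two partners. The bond orders are of Wiberg's kind, in the IAO basis. The bonds to watch are H1-C7, C5-C2 and C1-H1. At 26% of the stretch of the path in which the bonds change the electronic energy at B3LYP-D3(BJ)/def2-SVP in the gas phase is 34.4 kcal/mol above the complex of the two partners, with H1-C7 at 1.75 Å (bond order 0.11), C5-C2 at 2.28 Å (0.16), C1-H1 at 1.14 Å (0.82).

Where does the transition state lie? The transition state lies at 46% of the stretch of the path in which the bonds change. The blind forecast that the transition state would be central holds: judged by how far the bond changes have come, the transition state is central.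

How high is this point? The calculation gives a barrier in electronic energy above the complex of the two partners at B3LYP-D3(BJ)/def2-SVP in the gas phase that comes to 43.0 kcal/mol. Right beside it stands a barrier in electronic energy above the complex of the two partners at ωB97M-V/def2-TZVP//B3LYP-D3(BJ)/def2-SVP in the gas phase that comes to 46.2 kcal/mol. On the height, the blind forecast of 28.0 kcal/mol for the barrier in electronic energy above the complex of the two partners at B3LYP-D3(BJ)/def2-SVP in the gas phase was 15.0 kcal/mol too low.

Do the bonds change together or one after the other? H1-C7 and C5-C2 are about equally far along at the transition state, and at the transition state, C1-H1 and H1-C7 are about equally far along. Along the path, H1-C7 is half changed at 47% of the stretch of the path in which the bonds change. For the carbon-carbon bond, C5-C2 is half changed at 50% of that stretch. For the bond that breaks, C1-H1 is half changed at 47% of that stretch. Turning to the sequence: the blind forecast that the two bonds would change together along the path is left without a verdict here. The forecast that the path would run in two stages does not hold: the path has a single stage.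

The same three bonds, H1-C7, C5-C2 and C1-H1, are the ones to read at the next point. At 98% of the stretch of the path in which the bonds change the electronic energy at B3LYP-D3(BJ)/def2-SVP in the gas phase is 10.0 kcal/mol above the complex of the two partners, with H1-C7 at 1.09 Å (bond order 0.91), C5-C2 at 1.69 Å (0.89), C1-H1 at 1.95 Å (0.04). At 98% of that stretch the path is not yet at its end: the energy there lies 16.8 kcal/mol above the minimum at the product end of the path. The calculation puts the whole step at a reaction energy in electronic energy between the minima at the two ends of the path at B3LYP-D3(BJ)/def2-SVP in the gas phase that comes to -6.8 kcal/mol.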